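The question is how high the barrier of the step `C[N+:2](=[CH2:9])[N-:4]C(=O)C(F)(F)F.C[C:7](C)=[CH2:5]>>C[N:2]1[CH2:9][C:7](C)(C)[CH2:5][N:4]1C(=O)C(F)(F)F` stands, how long its two new bonds are at the transition state, and where on the path that transition state lies.

The forecaster could see the structures, the bonds that change, the level and the medium, and it could see no number of the calculation. As drawn, from left to right, this step is a 1,3-dipolar cycloaddition of an azomethine imine to an alkene. Partner A is `[CH2:9]=[N+:2](C)[N-:4]C(=O)C(F)(F)F`, which bears N2, N4 and C9, and partner B is `[CH2:5]=[C:7](C)C`, which bears C5 and C7. In partner A, C9 is a methylene end joined by a double bond to N2, which carries a methyl group and a formal positive charge. N2 is bonded to N4, which carries a formal negative charge and the trifluoroacetyl group. In partner B, C5 is the methylene end of the double bond and C7 bears two methyl groups. The product holds a five-membered ring. C9-C7 forms and N4-C5 forms, while C9-N2 drops to a single bond and C7-C5 drops to a single bond.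

The forecaster reasoned that the trifluoroacetyl group would lower the frontier orbitals of partner A and make it electrophilic, with the largest electrophilic coefficient at C9. It reasoned that the two methyl groups of partner B would push electron density toward C5. The electronically natural pairing would then join C5 to C9, and the forecaster judged the drawn pairing of C9 with C7 and N4 with C5 to be mismatched. The forecaster expected a barrier distinctly above that of a well-matched pairing, with an added penalty for bringing two molecules together. It expected C9-C7 to lag behind because of the two methyl groups on C7, with N4-C5 the shorter contact and C9-C7 the longer. Bonding at C5 first would also leave partial positive character at C7, the forecaster argued. The forecaster pictured a central transition state, with both contacts still beyond bonding distance and the ring only partly formed.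

On to the calculation. Unless something else is named, barriers are counted from the separated molecules and given in free energy (low modes after Grimme, 1 atm), in the gas phase, at ωB97M-V/def2-TZVP//B3LYP-D3(BJ)/def2-SVP. The climb in electronic energy splits into a distortion cost for each partner and their interaction: the 16.1 kcal/mol of electronic energy to distort partner A, the 9.1 kcal/mol of electronic energy to distort partner B and the electronic interaction energy of -16.8 kcal/mol between them add up to the barrier of 8.4 kcal/mol in electronic energy above the separated molecules at B3LYP-D3(BJ)/def2-SVP in the gas phase. Free energy is the quantity that the question asks for. One set of structures, the saddle point and the minima on both sides as optimised at B3LYP-D3(BJ)/def2-SVP, gives a barrier in free energy (low modes after Grimme, 1 atm) above the separated molecules in the gas phase of 23.5 kcal/mol at B3LYP-D3(BJ)/def2-SVP, 23.3 kcal/mol at B3LYP-D3(BJ)/6-31G(d), 28.1 kcal/mol at M06-2X/6-311+G(d,p), 28.6 kcal/mol at ωB97X-D/6-311+G(d,p) and 30.2 kcal/mol at ωB97M-V/def2-TZVP. The blind forecast of 23.0 kcal/mol for the barrier in free energy (low modes after Grimme, 1 atm) above the separated molecules at ωB97M-V/def2-TZVP//B3LYP-D3(BJ)/def2-SVP in the gas phase proved 7.2 kcal/mol too low. Over the whole step the calculation reaches a reaction energy that comes to -23.9 kcal/mol in free energy (low modes after Grimme, 1 atm) between the separate, relaxed molecules of the two sides at ωB97M-V/def2-TZVP//B3LYP-D3(BJ)/def2-SVP in the gas phase.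

Next come the two new bonds. The optimised saddle point has a C9-C7 distance of 2.20 Å at the transition state, beside a C9-C7 distance of 1.55 Å at the product end of the path. The blind forecast of 2.35 Å for C9-C7 at the transition state proved 0.15 Å too long, which counts as a hit. The contact at the nitrogen shows an N4-C5 distance of 2.27 Å, beside an N4-C5 distance of 1.47 Å at the product end of the path. The blind forecast of 2.15 Å for N4-C5 at the transition state proved 0.12 Å too short, which counts as a hit.

What remains is the position of the transition state on the path. Charges are IAO charges and bond orders are Wiberg bond orders in the IAO basis, at B3LYP-D3(BJ)/def2-SVP. Along the path the bonds change in one stage. The saddle point carries a C9-C7 bond order of 0.36 at the transition state and an N4-C5 bond order of 0.28. The two drawn double bonds stand at a C9-N2 bond order of 1.39 and a C7-C5 bond order of 1.52. C9-C7 has covered 37% of the way to its product bond order, and N4-C5 has covered 29% of the way to its product bond order. The forecaster's guess that C9-C7 would lag behind N4-C5 and be the longer contact does not hold. The two forming bonds have made 33% of their change in bond order on average. These two bonds show a synchronicity of 0.87 at the transition state. The blind forecast that the transition state would be central does not hold: this is an early transition state.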